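What can I read off this reaction from its structures alone, atom by atom?

Take the groups on and next to the reacting atoms, as drawn in `COC(=O)[N-:5]/[N+:3](C)=[N:2]/C.N#CC[CH:6]=[CH2:7]>>COC(=O)[N:5]1[N:3](C)[N:2](C)[CH2:7][C@@H:6]1CC#N`. As drawn, from left to right, this step is a 1,3-dipolar cycloaddition of an azimine to an alkene.

The azimine `C/[N:2]=[N+:3](\C)[N-:5]C(=O)OC` is an open chain of three nitrogens, N5, N3 and N2, and each of them carries a substituent. N5, at one end of the chain, holds the formal negative charge and bears a methoxycarbonyl group. N3, in the middle, holds the formal positive charge and bears a methyl group. N2, at the other end, is joined to N3 by a double bond and bears a methyl group of its own.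

The alkene `[CH2:7]=[CH:6]CC#N` has its double bond between C6 and C7. C7 is a methylene end with two hydrogens and no other substituent. C6 bears one hydrogen and a cyanomethyl group, a methylene carbon carrying the cyano group.

Now pair up the ends of the two molecules. The nitrogen end N2 meets the methylene end C7, and N2-C7 forms. The nitrogen end N5 meets the substituted carbon C6, and N5-C6 forms. In the same step N2-N3 drops to a single bond and C7-C6 drops to a single bond. The formal charges on N5 and N3 are gone from the drawn product.

The product `COC(=O)[N:5]1[C@@H:6](CC#N)[CH2:7][N:2](C)[N:3]1C` holds a new saturated ring of five atoms, three nitrogens and two carbons. Its carbon C6 now bears the new bond to N5 and is drawn with a defined configuration.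

Geometries from B3LYP-D3(BJ)/def2-SVP; on them electronic energies in the gas phase, barriers from the complex of the two partners. From the separated molecules this step's barrier at B3LYP-D3(BJ)/def2-SVP reads 1.9 kcal/mol; they first bind to a complex 8.9 kcal/mol below them, and from that complex the barriers here are counted. One caution: in a basis of this size each partner borrows the other's basis functions once the two are close, which lowers the complex and the transition state by a few kcal/mol against the separated molecules (basis-set superposition). From B3LYP-D3(BJ)/def2-SVP to ωB97M-V/def2-TZVP this step's barrier goes from 10.8 kcal/mol to 15.5 kcal/mol: by +4.7 kcal/mol. For that change the class's median is +4.7 kcal/mol over 186 steps computed alike; eight of ten lie between +2.8 kcal/mol and +6.3 kcal/mol; this step lies inside that span. The barrier at B3LYP-D3(BJ)/def2-SVP with the class's median added came within 1.9 kcal/mol of the barrier at ωB97M-V/def2-TZVP in eight of ten or more of these steps: allow for as much on a next step of the class. For this step too the sum came within the allowance: 15.5 kcal/mol, 0.0 kcal/mol from its barrier at ωB97M-V/def2-TZVP; without the median added the miss is 4.7 kcal/mol; this step is one of the 186 steps counted.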